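The question: for `c1cc(sc1C(N[C@@H]1CN[C@H](CC(NC)=O)C[C@H]1c1cc(ccc1)F)=O)-c1[c:5](cnn1C)[Cl:4].C[S-:1]>>c1c(cccc1[C@@H]1C[C@@H](CC(NC)=O)NC[C@H]1NC(c1ccc(-c2n(C)nc[c:5]2[S:1]C)s1)=O)F.[Cl-:4]`, what is the barrier, and how long are C5-S1 and C5-Cl4 in the transition state?

The forecaster could see the structures and the bonds that change, and it could see no number from the calculation. In the substrate, C5 is a carbon of a five-membered ring with two adjacent nitrogens, one of which bears a methyl group. C5 bears Cl4, and its ring neighbour on one side carries a thiophene, which in turn carries a carboxamide group. The methanethiolate brings S1 with a formal negative charge. C5-S1 forms and C5-Cl4 breaks, and chloride is the second product. The change drawn is an attack by an anionic nucleophile at a halogen-bearing aromatic carbon.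

The forecaster judged C5 to be the most electron-rich carbon of the ring and a poor site for an anion. The forecaster reasoned that no group ortho or para to C5 would offer strong help. It reasoned that negative charge could leak from the neighbouring ring carbon through the thiophene into the carboxamide carbonyl. The thienyl group was expected to twist and weaken that help. The forecaster thought the thiolate could bind tightly to the amide hydrogen or the ring amine hydrogen in the reactants. Part of that binding would have to be given up to reach C5. The forecaster concluded that both costs would go into the barrier. The forecaster reasoned that a poor acceptor ring would need substantial carbon-sulfur bonding before chloride could leave. It also reasoned that the carbon-chlorine bond would have to stretch considerably to take up the charge.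

Now the energies: barriers count from the complex of the two partners, in gas-phase electronic energy, except where stated. Energies and coordinates come from OrbMol v2, a neural network potential. The reaction of the substrate with the methanethiolate faces a 16.9 kcal/mol barrier. The blind forecast of 32.0 kcal/mol for the barrier lay 15.1 kcal/mol too high. For the step as a whole, the computation gives a -43.6 kcal/mol reaction energy, between the minima at either end, the products lying together as one complex. The barrier belongs to a single initial conformer.

The geometry comes next. The product has C5-S1 at 1.75 Å at the product end of the path. The saddle point has C5-S1 measuring 2.31 Å in the transition structure. The forecast of 2.15 Å for C5-S1 turned out 0.16 Å too short. GFN2-xTB provided the Wiberg bond orders and the charges. On the sulfur side, the optimised structure shows a C5-S1 bond order of 0.40 in the transition state. Turning to the leaving chlorine, the same structure shows a C5-Cl4 bond order of 0.90. For this bond the reactant has C5-Cl4 at 1.71 Å in the path's first minimum, and the saddle point has C5-Cl4 of length 1.79 Å in the transition structure. The forecast of 2.20 Å for C5-Cl4 turned out 0.41 Å too long. The potential was fitted to ωB97M-V with def2-TZVPD. A shift fitted to DFT on steps of this kind lowered the energy of the saddle point by three tenths of a kcal/mol.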